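Bonds to make and break, off the drawing `N#CC[C:9](CC#N)=[O+:8][O-:7].[OH2:4]>>N#CC[C:9](CC#N)([O:8][OH:7])[OH:4]`: C9-O4 forms, O7-H4 forms, O4-H4 breaks. As drawn, from left to right, this step is a gas-phase addition of the O-H bond of a single water or alcohol molecule across a carbonyl oxide.

Reading the left side of the drawing: the carbonyl oxide `N#CC[C:9](CC#N)=[O+:8][O-:7]` has C9 at its centre. C9 carries two arms, each a methylene with a cyano group at its tip, and the two arms are identical as drawn. C9 is also drawn double to O8. O8 bears the formal plus charge, and O7, joined to O8, bears the formal minus charge. The partner is the water `[OH2:4]`, where O4 holds H4 and a second hydrogen.

On the right side stands `N#CC[C:9]([OH:4])(CC#N)[O:8][OH:7]`, neutral as drawn. C9 has three neighbours on the left side and four on the right: the two methylene carbons, O8 and O4. C9-O8 drops to a single bond. O4 keeps its second hydrogen and stays on C9 as a hydroxyl group, and the former H4 sits on O7, at the end of the chain that runs from C9 through O8. So the water molecule is split across C9 and O7. The atoms touched by the drawn changes are C9, O8, O7, O4 and H4; the arms stand alike on both sides.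

Conventions for everything below: the level is B3LYP-D3(BJ)/def2-SVP in the gas phase and the energies are given in electronic energy, unless something else is named; a barrier is counted from the complex of the two partners. Also, the charges are IAO charges and the bond orders are of Wiberg's kind, in the IAO basis.

Now the path, from the reactant end. The atoms to watch are C9, O4, H4 and O7. Look at C9-O4, O7-H4 and O4-H4 here: 25% into the stretch of the path in which the bonds change, the electronic energy at B3LYP-D3(BJ)/def2-SVP in the gas phase stands at 7.9 kcal/mol above the complex of the two partners; C9-O4 is 2.07 Å long (bond order 0.28), O7-H4 is 1.58 Å long (0.21), O4-H4 is 1.04 Å long (0.67).

Where does the transition state lie? The transition state lies at 31% of the stretch of the path in which the bonds change.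

How high is it? The climb comes out as an 8.0 kcal/mol barrier in electronic energy above the complex of the two partners at B3LYP-D3(BJ)/def2-SVP in the gas phase. Right beside it stands an 8.0 kcal/mol barrier in electronic energy above the complex of the two partners at ωB97M-V/def2-TZVP//B3LYP-D3(BJ)/def2-SVP in the gas phase.

How far have the bond changes come at that saddle point? Judged by how far the bond changes have come at the transition state, 24% on average (under 40% early, over 60% late), the transition state is early; the per cent of the stretch says where it lies on the way, which is another measure.

How do O7-H4 and O4-H4 stand against each other there? O7-H4 and O4-H4 are about equally far along at the transition state.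

And do these two bonds change together or one after the other? Along the path O7-H4 and O4-H4 change together. For the whole set of bonds, along the path the bonds change in one stage.

Where along the stretch does each bond reach the midpoint of its change? C9-O4 reaches half of its change at 43% of the stretch of the path in which the bonds change, O7-H4 reaches half of its change at 44% of that stretch, and O4-H4 reaches half of its change at 45% of that stretch.

Then the same atoms again, through C9-O4, O7-H4 and O4-H4: 95% into the stretch of the path in which the bonds change, the electronic energy at B3LYP-D3(BJ)/def2-SVP in the gas phase stands at 32.1 kcal/mol below the complex of the two partners; C9-O4 is 1.43 Å long (bond order 0.95), O7-H4 is 0.98 Å long (0.79), O4-H4 is 1.82 Å long (0.07).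

At 95% of that stretch the path is not yet at its end: the energy there lies 4.7 kcal/mol above the minimum at the product end of the path. For the step as drawn, the calculation gives a reaction energy in electronic energy between the minima at the two ends of the path at B3LYP-D3(BJ)/def2-SVP in the gas phase that comes to -36.8 kcal/mol.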